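How does this cyclic ketone come apart, and what does the climb cost?

Let us take it slowly and begin with the drawing. The reactant is `C[C@@H:8]1[CH:5]=[C:3](CC#N)[CH2:2][C:1]1=[O:6]`. Its ring has five carbon atoms and one double bond. The carbonyl carbon C1 carries O6, and it has two ring neighbours. On one side is C8, which bears a methyl group and one hydrogen. On the other side is C2, a plain methylene. Walk on around the ring from C8 and you reach C5, a carbon with one hydrogen, joined by the ring's double bond to C3. C3 carries the cyanomethyl group and is bonded to C2, and that closes the ring.

Now write the whole step as drawn: `C[C@@H:8]1[CH:5]=[C:3](CC#N)[CH2:2][C:1]1=[O:6]>>C/[CH:8]=[CH:5]\[C:3](CC#N)=[CH2:2].[C-:1]#[O+:6]`. As drawn, from left to right, this step is a cheletropic loss of carbon monoxide from a cyclic ketone to a diene.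

Put the two sides next to each other and list what differs. C1 and O6 end up as a separate molecule, `[C-:1]#[O+:6]`, so C8-C1 breaks and C2-C1 breaks. C1-O6 is drawn double on the left and triple on the right. The four carbons that remain, C8, C5, C3 and C2, form an open chain, `[CH2:2]=[C:3](/[CH:5]=[CH:8]\C)CC#N`, and in it C8-C5 rises to a double bond, C3-C2 rises to a double bond, and C5-C3 drops to a single bond. The methyl group stays on C8 and the cyanomethyl group stays on C3.

Three questions stay open. How high is the barrier? Where along the path does the transition state lie? And do C8-C1 and C2-C1 change together or one after the other?

To answer them we need a common language for the numbers. What follows is electronic energy at B3LYP-D3(BJ)/def2-SVP in the gas phase wherever nothing else is named, with each barrier counted from the minimum at the reactant end of the path. The bond orders are of Wiberg's kind, in the IAO basis and the charges are IAO charges.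

The bonds to watch are the two that tie C1 into the ring. In the calculation, at 24% of the stretch of the path in which the bonds change the electronic energy at B3LYP-D3(BJ)/def2-SVP in the gas phase is 39.0 kcal/mol above the minimum at the reactant end of the path, with C8-C1 at 1.80 Å (bond order 0.77), C2-C1 at 1.86 Å (0.75).

Next, turn to the top of the climb. How high is it? The climb comes out as a barrier in electronic energy above the minimum at the reactant end of the path at B3LYP-D3(BJ)/def2-SVP in the gas phase that comes to 56.8 kcal/mol, and right beside it stands a barrier in electronic energy above the minimum at the reactant end of the path at ωB97M-V/def2-TZVP//B3LYP-D3(BJ)/def2-SVP in the gas phase that comes to 59.9 kcal/mol.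

And where on the path is that top? The transition state lies at 54% of the stretch of the path in which the bonds change, and judged by how far the bond changes have come, the transition state is late.

Now take the two bonds to C1, each on its own. C8-C1 is half changed at 49% of the stretch of the path in which the bonds change, and C2-C1 is half changed at 47% of that stretch. Along the path the bonds change in one stage.

Next, look at the same two bonds on the other side of the saddle point. At 99% of the stretch of the path in which the bonds change the electronic energy at B3LYP-D3(BJ)/def2-SVP in the gas phase is 40.5 kcal/mol above the minimum at the reactant end of the path, with C8-C1 at 2.61 Å (bond order 0.05), C2-C1 at 2.66 Å (0.06). At 99% of that stretch the path is not yet at its end: the energy there lies 12.4 kcal/mol above the minimum at the product end of the path. The calculation gives a reaction energy in electronic energy between the minima at the two ends of the path at B3LYP-D3(BJ)/def2-SVP in the gas phase that comes to 28.1 kcal/mol.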